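The frontier orbitals of the two molecules in `CC(=O)c1cc[nH:7]c(=[S:2])c1.[OH2:1]>>CC(=O)c1cc[n:7]c([SH:2])c1.[OH2:1]` are where this walk begins. Partner A is `CC(=O)c1cc[nH:7]c(=[S:2])c1`, which bears S2, H7 and N7, and partner B is `[OH2:1]`, which bears O1 and H1. Partner A has the HOMO of partner A at -6.1 eV at B3LYP-D3(BJ)/ma-def2-SVP (with p functions on hydrogen) and the LUMO of partner A at -2.9 eV at B3LYP-D3(BJ)/ma-def2-SVP (with p functions on hydrogen). Partner B has the HOMO of partner B at -8.8 eV at B3LYP-D3(BJ)/ma-def2-SVP (with p functions on hydrogen) and the LUMO of partner B at 1.2 eV at B3LYP-D3(BJ)/ma-def2-SVP (with p functions on hydrogen).

Which partner gives electrons to which? Across the pair, the gap from the HOMO of partner A to the LUMO of partner B at B3LYP-D3(BJ)/ma-def2-SVP (with p functions on hydrogen), 7.4 eV, is larger than the gap from the HOMO of partner B to the LUMO of partner A at B3LYP-D3(BJ)/ma-def2-SVP (with p functions on hydrogen), 6.0 eV. By bond order is meant the Wiberg bond order in the IAO basis, by charge the IAO charge, at B3LYP-D3(BJ)/ma-def2-SVP (with p functions on hydrogen). As for the charge itself, partner A has taken up 0.04 e of charge at the transition state, and partner B has given up 0.04 e of charge at the transition state.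

As drawn, from left to right, this step is a tautomerisation by a 1,3-proton shift over one relay molecule.

What has to change in the drawn structures? Partner A has a six-membered ring with an acetyl group on the ring carbon opposite N7. S2 sits on the ring carbon next to N7, and N7 carries H7. Two bonds break, H7-N7 and O1-H1, and two form, H7-O1 and S2-H1. Partner B takes H7 from N7 with its oxygen O1 and hands its own H1 to S2.

Do the two hydrogens travel in separate stages, with a resting point between them? The path runs in one stage.

What does the structure at the top of the path look like? The optimised geometry has lengths of 1.07 Å for H7-O1 and 1.66 Å for S2-H1 and 1.53 Å for H7-N7 and 1.22 Å for O1-H1 at the transition state. H7 began on N7, with H7-N7 measuring 1.04 Å at the reactant end of the path, and H1 began on O1, with O1-H1 measuring 0.98 Å.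

How far has each bond come by then? On the side of H7, H7-N7 has covered 78% of the way to its product bond order at the transition state, and H7-O1 has covered 77% of the way to its product bond order. Along the path H7-O1 and H7-N7 change together. On the side of H1, S2-H1 has covered 47% of the way to its product bond order at the transition state, and O1-H1 has covered 46% of the way to its product bond order. Setting the two hydrogens side by side, at the transition state, H7-N7 is further along than S2-H1.

Where between reactant and product does this point lie? The four forming and breaking bonds have made 62% of their change in bond order on average at the transition state, and this is a late transition state.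

How high is the climb, and where does the step end? Barriers are counted from the complex of the two partners; unless something else is named they are given in free energy (harmonic, 1 M), in a conductor-like polarizable continuum model of water, at ωB97M-V/def2-TZVP//B3LYP-D3(BJ)/ma-def2-SVP (with p functions on hydrogen); the geometries were optimised in that medium too. The calculation gives a barrier of 15.5 kcal/mol at ωB97M-V/def2-TZVP//B3LYP-D3(BJ)/ma-def2-SVP (with p functions on hydrogen) in a conductor-like polarizable continuum model of water, in free energy (harmonic, 1 M), above the complex of the two partners. The end of the step comes with a 4.4 kcal/mol reaction energy at ωB97M-V/def2-TZVP//B3LYP-D3(BJ)/ma-def2-SVP (with p functions on hydrogen) in a conductor-like polarizable continuum model of water, in free energy (harmonic, 1 M), between the minima at the two ends of the path.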